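Three bonds change in `Fc1c(F)c(F)c(C[C:7]#[CH:3])c(F)c1F.C[S:6][OH:9]>>C[S@:6](/[CH:3]=[CH:7]/Cc1c(F)c(F)c(F)c(F)c1F)=[O:9]`: O9-H9 breaks, C3-S6 forms and C7-H9 forms. The starting molecules are the alkyne `Fc1c(F)c(F)c(C[C:7]#[CH:3])c(F)c1F` and `C[S:6][OH:9]`. In this drawing S6 ends on C3, the alkyne carbon that already holds a hydrogen, and H9 ends on C7, the carbon joined to the methylene group of the fluorinated side chain. The product is `C[S@@:6](=[O:9])/[CH:3]=[CH:7]/Cc1c(F)c(F)c(F)c(F)c1F`, in which C3 and C7 each hold one hydrogen.

The same two molecules can also go as `Fc1c(F)c(F)c(C[C:7]#[CH:3])c(F)c1F.C[S:6][OH:9]>>C[S@@:6]([C:7](Cc1c(F)c(F)c(F)c(F)c1F)=[CH2:3])=[O:9]`: again O9-H9 breaks, but now C7-S6 forms and C3-H9 forms. That product is `[CH2:3]=[C:7](Cc1c(F)c(F)c(F)c(F)c1F)[S@:6](C)=[O:9]`, in which C7 holds sulfur and C3 is a terminal methylene carbon with two hydrogens. C3 and C7 swap roles between the two drawings: the atom that takes S6 on one path takes H9 on the other.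

Much is shared across the fork. S6 begins with two neighbours, the methyl carbon and O9, and has three in either product. O9 begins bonded to S6 and H9, and ends bonded to S6 alone. On both product sides the triple bond between C3 and C7 is drawn as a double bond, and the single bond between S6 and O9 has also become a double bond. The ring and its five fluorine atoms keep every bond they start with.

Charges are IAO charges and bond orders are Wiberg bond orders in the IAO basis, at B3LYP-D3(BJ)/def2-SVP. Three questions stand open. How far have the changing bonds come at each transition state? How high is each barrier? And where do the two transition states differ?

Take the path that joins sulfur to C3. Of its two new bonds, C3-S6 has covered 48% of the way to its product bond order at the transition state of the sulfur at less substituted carbon path, and C7-H9 has covered 36% of the way to its product bond order. The transfer of H9 is the next matter: O9-H9 and C7-H9 are about equally far along at the transition state of the sulfur at less substituted carbon path.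

Turning to sulfur on C7, C7-S6 has covered 46% of the way to its product bond order at the transition state of the sulfur at more substituted carbon path, and C3-H9 has covered 36% of the way to its product bond order. H9 is again the atom in transfer, and here O9-H9 and C3-H9 are about equally far along at the transition state of the sulfur at more substituted carbon path.

Now the energies. The setting, unless another is named: electronic energy, ωB97M-V/def2-TZVP//B3LYP-D3(BJ)/def2-SVP, the gas phase; a barrier is measured from the separated molecules. Both paths begin from the same two molecules, and their barriers can stand in one comparison. Side by side, going from the sulfur at more substituted carbon path to the sulfur at less substituted carbon path raises the barrier in electronic energy above the separated molecules at ωB97M-V/def2-TZVP//B3LYP-D3(BJ)/def2-SVP in the gas phase by 3.8 kcal/mol, from 10.8 kcal/mol to 14.6 kcal/mol. On these barriers, the sulfur at more substituted carbon path is favoured over the sulfur at less substituted carbon path, of the paths computed.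

What of the two products, which are isomers of each other? The reaction energy in electronic energy between the separate, relaxed molecules of the two sides at ωB97M-V/def2-TZVP//B3LYP-D3(BJ)/def2-SVP in the gas phase on the sulfur at more substituted carbon path, -32.6 kcal/mol, and that on the sulfur at less substituted carbon path, -32.1 kcal/mol, are about the same.

Where, then, do the two transition states part? The atoms around H9 come up for comparison with the transfer itself: the two paths are about the same in the share of its change in bond order that O9-H9 has made, the charge on O9 and the charge on H9, all at the transition state. The attention can go to the atoms that take the new bonds. The optimised structures assign C7 with a charge of -0.18 e at the transition state of the sulfur at less substituted carbon path and C3 with a charge of -0.22 e. The same two carbons stand as C3 with a charge of -0.35 e at the transition state of the sulfur at more substituted carbon path and C7 with a charge of -0.03 e. And at sulfur, the atom that arrives on a different carbon in each drawing, the charge on S6 at the transition state of the sulfur at less substituted carbon path, 0.65 e, is more positive than that at the transition state of the sulfur at more substituted carbon path, 0.62 e.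

One comparison remains, with the energies taken from the optimisation itself: the barrier in electronic energy above the separated molecules at B3LYP-D3(BJ)/def2-SVP in the gas phase on the sulfur at less substituted carbon path, 8.2 kcal/mol, is higher than that on the sulfur at more substituted carbon path, 4.2 kcal/mol.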